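Start with what is drawn. One partner, `C=[C:6]=[N:1][CH:8]=[CH2:3]`, is a chain in which a terminal methylene group is doubly bonded to C6, C6 is doubly bonded to N1, and N1 carries a vinyl group made of C8 and the terminal carbon C3. The other partner, `N[CH:7]=O`, is as small as an amide can be: C7 holds an amino group, a carbonyl oxygen and the single hydrogen H7. The product is `C=[C:6](/[N:1]=[CH:8]\[CH3:3])[C:7](N)=O`. Reading one against the other gives the bookkeeping. C7-H7 breaks. C3-H7 forms, which leaves a methyl group at the end of the chain. C7-C6 forms, which puts the amide group on C6. Inside the chain, C6-N1 drops to a single bond, C8-N1 rises to a double bond, and C3-C8 drops to a single bond. The atoms C7, H7, C3, C8, N1 and C6 close a ring of six atoms at the transition state.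

What would one expect from the drawings alone? The forecaster pictured a hydrogen handed over around that ring while the carbon-carbon link is made. It reasoned that pulling a hydrogen off a carbonyl carbon in this way should be costly, since that hydrogen is not allylic. The forecaster thought that the carbon between the two double bonds would take up the amide carbon readily, but it expected this to ease the climb only slightly. On the sequence, the forecaster argued that C7-H7 should stretch before C3-H7 is built, because the donor bond was thought to weaken as the carbon-carbon contact develops. The transition state was expected to be central. With all the bond changes tied into one ring, the forecaster expected a single stage.

Now walk the path from the reactant side. Two conventions come with it: energies are given in electronic energy at B3LYP-D3(BJ)/def2-SVP in the gas phase, unless something else is named, and a barrier is counted from the complex of the two partners, and bond orders are Wiberg bond orders in the IAO basis.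

The place to look at the start is the hydrogen, between the carbon it belongs to and the carbon it is heading for, and the gap between C7 and C6. In the calculation, 3% into the stretch of the path in which the bonds change, the electronic energy at B3LYP-D3(BJ)/def2-SVP in the gas phase stands at 21.9 kcal/mol above the complex of the two partners; C3-H7 is 1.87 Å long (bond order 0.06), C7-C6 is 2.49 Å long (0.04), C7-H7 is 1.10 Å long (0.84).

Next comes the top of the climb. The path's own level has a barrier in electronic energy above the complex of the two partners at B3LYP-D3(BJ)/def2-SVP in the gas phase that comes to 40.6 kcal/mol. A single-point energy on the same geometry yields a barrier in electronic energy above the complex of the two partners at ωB97M-V/def2-TZVP//B3LYP-D3(BJ)/def2-SVP in the gas phase that comes to 46.0 kcal/mol. On the height, the blind forecast of 30.0 kcal/mol for the barrier in electronic energy above the complex of the two partners at B3LYP-D3(BJ)/def2-SVP in the gas phase was 10.6 kcal/mol too low.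

Where on the path does that top lie? The transition state lies at 43% of the stretch of the path in which the bonds change. The blind forecast that the transition state would be central does not hold: judged by how far the bond changes have come, the transition state is early.

Which of the two bonds to H7 is the one to watch there? At the top, C7-H7 and C3-H7 are about equally far along at the transition state. As to the sequence, the blind forecast that C7-H7 would change before C3-H7 along the path stays open: the calculation does not settle it.

Beyond the top, the same three contacts are worth a second look, this time on the product side, where the methyl group and the amide link are the things to check. By the computed path, 73% into the stretch of the path in which the bonds change, the electronic energy at B3LYP-D3(BJ)/def2-SVP in the gas phase stands at 11.0 kcal/mol above the complex of the two partners; C3-H7 is 1.11 Å long (bond order 0.87), C7-C6 is 1.94 Å long (0.69), C7-H7 is 1.86 Å long (0.06).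

That leaves the shape of the whole journey: the blind forecast that the path would run in one stage holds: the path has a single stage.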